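What is the barrier of this step in two kinds of calculation on one set of geometries, where does it stand among the steps of its class, and what allowance does it give for a next step of that class? In `O[CH:7]=[O:9].C=[C:4]=[C:5](C)C>>C=[C:4]1[CH:7](O)[O:9][C:5]1(C)C`, the reacting carbon C7 of formic acid carries a hydrogen and a hydroxyl group beside its double bond to O9, and the reacting carbon C5 of the allene carries two methyl groups. The bonds that change in this step: a carbon-carbon bond forms, a carbon-oxygen bond forms, a carbon-carbon double bond becomes a single bond and a carbon-oxygen double bond becomes a single bond; the members of its class, steps that start from two molecules, drawn from a public data set and recomputed here, share this pattern. Of a structure only the changing bonds, and which of them have an atom in common, decide on membership; 10 non-hydrogen atoms is the largest member's size. C4 is the central carbon of the allene, double-bonded to C5 on one side and to a terminal methylene group on the other. The carbonyl carbon C7 bonds to this central carbon, and C4-C7 forms. The carbonyl oxygen O9 bonds to the dimethyl-bearing end of the allene, and C5-O9 forms. C5-C4 drops to a single bond, and C7-O9 drops to a single bond. At the saddle point the reacting atoms form a ring of four atoms. The product is an oxetane, whose new four-membered ring runs through C4, C7, O9 and C5; in it C7 bears the hydroxyl group and the hydrogen, C5 the two methyl groups, and C4 a methylene group outside the ring. Geometries from B3LYP-D3(BJ)/def2-SVP; on them electronic energies in the gas phase, barriers from the separated molecules. 45.7 kcal/mol at B3LYP-D3(BJ)/def2-SVP, 48.9 kcal/mol at ωB97M-V/def2-TZVP: this step's barrier moves by +3.2 kcal/mol between the two. In its class, 193 steps computed alike, the same change comes to +1.0 kcal/mol in the median and to between -0.5 kcal/mol and +3.1 kcal/mol in eight of ten: this step lies over the upper end of that span. Here the allowance outweighs the class's median move, +1.0 kcal/mol; the barrier at ωB97M-V/def2-TZVP of a next step computed alike is estimated by its barrier at B3LYP-D3(BJ)/def2-SVP with the class's median added, give or take 2.1 kcal/mol: in the class itself that held for eight of ten or more of the steps. This step itself: 45.7 kcal/mol at B3LYP-D3(BJ)/def2-SVP against 48.9 kcal/mol at ωB97M-V/def2-TZVP, 3.2 kcal/mol apart; with the median added 46.7 kcal/mol, 2.2 kcal/mol apart: outside the allowance. The 193 steps counted include this step.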